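On seeing `CO[B-:9](OC)([c:2]1cc(F)cc(F)c1)[N:4](C)[Cl:6]>>CO[B:9](OC)[N:4](C)[c:2]1cc(F)cc(F)c1.[Cl-:6]`, the forecaster thought first of the formal negative charge on the borate: its carbon-boron bond should be rich in electrons, and the ring carbon C2 should be able to act as an internal nucleophile. The step drawn here, read from left to right, is a shift of carbon from boron to nitrogen with loss of chloride. B9 carries two methoxy groups, the difluorophenyl ring and N4, while N4 carries a methyl group and Cl6. The two fluorines stand meta to C2. On the right of the arrow, B9 keeps both methoxy groups and N4, the ring stands on N4, and Cl6 has left as chloride. One bond forms, C2-N4, and two bonds break, C2-B9 and N4-Cl6.

N4 was thought to be electrophilic because chlorine should be a good leaving group. The forecaster expected the two fluorines to reduce the nucleophilicity of C2 and to slow the migration. The forecaster judged that a strong new carbon-nitrogen bond and a stabilised chloride in a polar solvent should hold the barrier down despite that. The forecaster inferred a single value for the barrier from these two opposing influences. The forecaster pictured C2-B9 at the transition state as stretched but unbroken. The forecaster expected N4-Cl6 to be elongated considerably because this bond must break for N4 to become electrophilic enough. The forecaster reasoned that the ring should migrate reluctantly, and it concluded that the transition state should be central.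

What, then, do the optimised structures contain? The bond from the ring to boron comes first, with C2-B9 measuring 1.66 Å at the reactant end of the path and C2-B9 measuring 1.77 Å at the transition state. The forecast of 1.95 Å for C2-B9 was 0.18 Å too long. The bond from nitrogen to chlorine is the next one to read, with N4-Cl6 measuring 1.81 Å at the reactant end of the path and N4-Cl6 measuring 2.39 Å at the transition state. The forecast of 2.35 Å for N4-Cl6 was 0.04 Å too short, which counts as a hit. For the new bond, the optimised structures have C2-N4 measuring 2.18 Å and C2-N4 measuring 1.39 Å at the product end of the path.

Lengths alone leave open how the electrons are shared at the saddle point, and bond orders and charges speak to that question. The bond orders are of Wiberg's kind, in the IAO basis and the charges are IAO charges, at B3LYP-D3(BJ)/ma-def2-SVP (with p functions on hydrogen). The saddle point has C2-N4 with a bond order of 0.27 at the transition state, C2-B9 with a bond order of 0.59 and N4-Cl6 with a bond order of 0.39. Of the two bonds that break, the bond order of C2-B9 at the transition state, 0.59, is larger than that of N4-Cl6, 0.39. The charges on the two atoms of the breaking nitrogen-chlorine bond are the next thing to read. Cl6 carries a charge of -0.12 e on Cl6 at the reactant end of the path, then a charge of -0.63 e on Cl6 at the transition state. N4 carries a charge of -0.36 e on N4 at the reactant end of the path, then a charge of -0.22 e on N4 at the transition state.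

How far along the path does the saddle point lie? Each bond can be placed on its own scale from reactant to product. C2-N4 stands at 23% of its change in bond order, and C2-B9 stands at 29% of its change in bond order. N4-Cl6 stands at 58% of its change in bond order. The three forming and breaking bonds have made 37% of their change in bond order on average. The blind forecast that the transition state would be central does not hold: this is an early transition state.

What remains is the energy of the step. Unless something else is named, an energy here is an electronic energy at ωB97M-V/def2-TZVP on geometries from B3LYP-D3(BJ)/ma-def2-SVP (with p functions on hydrogen) in a conductor-like polarizable continuum model of tetrahydrofuran and a barrier is counted from the reactant at its lowest located minimum; the geometries were optimised in that medium too. Between the two sides of the arrow, the calculation yields a reaction energy of -58.0 kcal/mol in electronic energy between the separate, relaxed molecules of the two sides at ωB97M-V/def2-TZVP//B3LYP-D3(BJ)/ma-def2-SVP (with p functions on hydrogen) in a conductor-like polarizable continuum model of tetrahydrofuran. The surrounding medium also enters the climb to the saddle point. Going from the gas phase to a conductor-like polarizable continuum model of tetrahydrofuran at B3LYP-D3(BJ)/ma-def2-SVP (with p functions on hydrogen), both on the geometries optimised in a conductor-like polarizable continuum model of tetrahydrofuran, in electronic energy, lowers the barrier, counted from the reactant at its lowest located minimum, by 5.6 kcal/mol. Two further media appear in the calculation as well. Going from the gas phase to a conductor-like polarizable continuum model of dichloromethane at B3LYP-D3(BJ)/ma-def2-SVP (with p functions on hydrogen), both on the geometries optimised in a conductor-like polarizable continuum model of tetrahydrofuran, in electronic energy, lowers the barrier, counted from the reactant at its lowest located minimum, by 5.8 kcal/mol. Going from the gas phase to a conductor-like polarizable continuum model of water at B3LYP-D3(BJ)/ma-def2-SVP (with p functions on hydrogen), both on the geometries optimised in a conductor-like polarizable continuum model of tetrahydrofuran, in electronic energy, lowers the barrier, counted from the reactant at its lowest located minimum, by 6.8 kcal/mol. For the height of the barrier itself, on the geometries optimised at B3LYP-D3(BJ)/ma-def2-SVP (with p functions on hydrogen), the saddle point's and those of the minima on both sides, the barrier in electronic energy above the reactant at its lowest located minimum in a conductor-like polarizable continuum model of tetrahydrofuran comes to 13.8 kcal/mol at B3LYP-D3(BJ)/ma-def2-SVP (with p functions on hydrogen), 16.4 kcal/mol at B3LYP-D3(BJ)/def2-TZVP, 25.2 kcal/mol at M06-2X/def2-TZVP, 22.7 kcal/mol at ωB97X-D/def2-TZVP and 24.4 kcal/mol at ωB97M-V/def2-TZVP. The blind forecast of 15.0 kcal/mol for the barrier in electronic energy above the reactant at its lowest located minimum at ωB97M-V/def2-TZVP//B3LYP-D3(BJ)/ma-def2-SVP (with p functions on hydrogen) in a conductor-like polarizable continuum model of tetrahydrofuran was 9.4 kcal/mol too low.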